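I take the bonds to make and break, and I read them off `c1c(nc(s1)C)-c1c[c:9]c(N(C[CH:4]=[CH2:7])C(C)=O)c(c1)[N+](=O)[O-]>>c1sc(C)nc1-c1c[c:9]2c(N(C(C)=O)C[C@@H:4]2[CH2:7])c(c1)[N+]([O-])=O`. C4-C9 forms. C7-C4 falls to a single bond. I see no drawn bond that breaks.

Now the neighbours. C9 is the ring carbon with no hydrogen in the reactant, and it carries the unpaired electron. The ring carbon next to C9 holds the nitrogen. That nitrogen bears an acetyl group and the allyl chain. C4 is the inner alkene carbon of that chain, and C7 is its terminal methylene. The other neighbour of the nitrogen-bearing carbon holds the nitro group. Para to the nitrogen sits a methylthiazolyl group. In the product, C7 carries the unpaired electron.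

What happens here is an attack of an aryl radical on an allyl group that closes a five-membered ring.

I put the open questions down. How far apart are C4 and C9 at the transition state? How long is C7-C4 there? I want the reactant beside it. The reactant has C7-C4 measuring 1.32 Å at the reactant end of the path. The transition state shows a C4-C9 distance of 2.31 Å at the saddle point and C7-C4 at 1.34 Å at the saddle point. The product has a C4-C9 separation of 1.52 Å at the path's product end and C7-C4 at 1.48 Å at the path's end.

Geometry done. Energy next.

Both energies and geometries were computed with a neural network potential, OrbMol v2. For the energies, values are gas-phase electronic energy, measured from the minimum at the start of the path. How high is the climb? The computation returns a 2.6 kcal/mol barrier. Where does the step finish? I write down the computed value, a reaction energy of -34.1 kcal/mol, between the two end minima. One initial conformer underlies the barrier. The potential was built to copy ωB97M-V in def2-TZVPD.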